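Take the step as drawn, `C[C:7](=[CH2:1])[CH-:6][N+:8](c1ccco1)=[CH2:9]>>C[C:7]1=[CH:6][N:8](c2ccco2)[CH2:9][CH2:1]1`, and read off the groups around the reacting atoms. C6 carries the formal negative charge and one hydrogen, and it stands between C7 and the positively charged N8. C7 bears a methyl group and a double bond to the methylene end C1. N8 bears a furan ring and a double bond to the other methylene end, C9. What has to change? C9-C1 forms as the one new bond. N8-C9 drops to a single bond, C7-C1 drops to a single bond, and C6-C7 rises to a double bond. The product has a five-membered ring that holds the nitrogen.

As drawn, from left to right, this step is a 1,5-electrocyclisation of a C-vinyl azomethine ylide.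

So how high is the barrier? And how does the number you quote depend on the kind of energy and on where you start counting? Let us fix the convention: unless the sentence names something else, read every energy as electronic energy at ωB97M-V/def2-TZVP on geometries from B3LYP-D3(BJ)/def2-SVP in the gas phase and every barrier as measured from the reactant at its lowest located minimum.

You begin with the bare electronic energy, and this step has a barrier of 6.6 kcal/mol at ωB97M-V/def2-TZVP//B3LYP-D3(BJ)/def2-SVP in the gas phase, in electronic energy, above the reactant at its lowest located minimum. What happens when you include the zero-point energy? You then have a barrier of 6.4 kcal/mol at ωB97M-V/def2-TZVP//B3LYP-D3(BJ)/def2-SVP in the gas phase, in electronic energy with zero-point energy, above the reactant at its lowest located minimum. Now go on to enthalpy, where the calculation arrives at a barrier of 5.9 kcal/mol at ωB97M-V/def2-TZVP//B3LYP-D3(BJ)/def2-SVP in the gas phase, in enthalpy, above the reactant at its lowest located minimum. And free energy? Here you meet a barrier of 7.0 kcal/mol at ωB97M-V/def2-TZVP//B3LYP-D3(BJ)/def2-SVP in the gas phase, in free energy (harmonic, 1 atm), above the reactant at its lowest located minimum.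

There is a further choice to make. The treatment of low modes after Grimme places the entropy of each vibration between that of a harmonic oscillator and that of a free rotor, the nearer to the rotor the softer the vibration, while zero-point energy and enthalpy stay harmonic. With that treatment the step has a barrier of 6.8 kcal/mol at ωB97M-V/def2-TZVP//B3LYP-D3(BJ)/def2-SVP in the gas phase, in free energy (low modes after Grimme, 1 atm), above the reactant at its lowest located minimum.

What about the standard state? Change it, and you read a barrier of 6.8 kcal/mol at ωB97M-V/def2-TZVP//B3LYP-D3(BJ)/def2-SVP in the gas phase, in free energy (low modes after Grimme, 1 M), above the reactant at its lowest located minimum. The harmonic counterpart is a barrier of 7.0 kcal/mol at ωB97M-V/def2-TZVP//B3LYP-D3(BJ)/def2-SVP in the gas phase, in free energy (harmonic, 1 M), above the reactant at its lowest located minimum.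

Now ask from where all of this is counted. A second zero is available at the end of the path itself, and there you find a barrier of 6.3 kcal/mol at ωB97M-V/def2-TZVP//B3LYP-D3(BJ)/def2-SVP in the gas phase, in electronic energy, above the minimum at the reactant end of the path.

Where does the step lead? It leads to the ring in `CC1=CN(c2ccco2)CC1`. The step has a -53.3 kcal/mol reaction energy at ωB97M-V/def2-TZVP//B3LYP-D3(BJ)/def2-SVP in the gas phase, in electronic energy, between the minima at the two ends of the path. It also shows a -48.1 kcal/mol reaction energy at B3LYP-D3(BJ)/def2-SVP in the gas phase, in electronic energy, between the minima at the two ends of the path.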